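In the reaction `C[C:10]1=[CH:2][CH2:11][C:3](C2CCCC2)=[CH:1][CH2:6]1>>C[c:10]1[cH:2][cH:11][c:3](C2CCCC2)[cH:1][cH:6]1.[H][H]`, the reacting carbons C11 and C6 are the two methylene groups of a six-membered ring, and each stands next to a substituted alkene carbon: C11 is bonded to C3, which bears a cyclopentyl group, and C6 is bonded to C10, which bears a methyl group. The other ring neighbours of the two methylene carbons, C2 on C11 and C1 on C6, each bear one hydrogen. The step drawn here, read from left to right, is a loss of dihydrogen from a cyclohexa-1,4-diene to an arene. The reactant holds two ring double bonds, C2-C10 and C1-C3, and C11 and C6 stand opposite each other in the ring, each between the ends of these two double bonds. Each methylene carbon carries two hydrogens, and H11 on C11 and H6 on C6 are the reacting pair. The bonds H11-C11 and C6-H6 break, and the new bond H11-H6 gives dihydrogen, `[H][H]`. What is new in the other product, the arene `C[c:10]1[cH:2][cH:11][c:3](C2CCCC2)[cH:1][cH:6]1`, is its ring: C11 and C6 now bear one hydrogen each, the drawn single bonds C11-C2, C11-C3, C10-C6 and C6-C1 gain double-bond character, and C2-C10 and C1-C3 are double bonds no longer, but arene ring bonds. Electronic energies in the gas phase, barriers from the reactant at its lowest located minimum; both levels on geometries from B3LYP-D3(BJ)/def2-SVP. This step's barrier reads 46.5 kcal/mol at B3LYP-D3(BJ)/def2-SVP and 50.3 kcal/mol at ωB97M-V/def2-TZVP, a move by +3.8 kcal/mol. In its class the 117 steps computed alike have a median move of +3.7 kcal/mol; between +3.2 kcal/mol and +4.0 kcal/mol fall eight of ten moves: this step lies inside that span. What carries over to a next step computed alike is the barrier at B3LYP-D3(BJ)/def2-SVP plus the class's median, with an allowance of 0.5 kcal/mol, as an estimate of the barrier at ωB97M-V/def2-TZVP: in the class itself that held for eight of ten or more of the steps. Left as it stands, this step's 46.5 kcal/mol at B3LYP-D3(BJ)/def2-SVP lies 3.8 kcal/mol from its barrier at ωB97M-V/def2-TZVP; after the median is added the sum, 50.2 kcal/mol, stands 0.1 kcal/mol away, within the allowance. The 117 steps counted include this step.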